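For the reaction `C[CH:1](C)[CH3:6].NO[N:4]=[CH2:7]>>C[C:1](C)=[CH2:6].NO[NH:4][CH3:7]`, what barrier does each of four levels of theory give, and how far do the numbers differ from level to level?

Two bonds have to form, H6-C7 and H1-N4, and two have to break, C6-H6 and C1-H1. C1-C6 rises to a double bond and C7-N4 drops to a single bond. Read from the structures, the hydrocarbon `C[CH:1](C)[CH3:6]` has a central carbon, C1, that carries H1 and two further methyl groups, and a methyl carbon, C6, that carries H6. This molecule gives up both hydrogens: C1 parts with H1 and C6 parts with H6. The second molecule, `[CH2:7]=[N:4]ON`, takes them up. H1 goes to N4, the nitrogen that also carries the oxygen with its amino group, and H6 goes to the methylene end, C7. The products are `[CH2:6]=[C:1](C)C`, with its carbon-carbon double bond, and `[CH3:7][NH:4]ON`, with a single bond between N4 and C7. At the saddle point the reacting atoms form a ring of six atoms: C1, C6, H6, C7, N4 and H1.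

The saddle point and the minima on both sides were optimised at B3LYP-D3(BJ)/def2-SVP, and every other level is a single point on those geometries. The other three levels are taken in the order of their names: B3LYP/def2-SVP, which keeps the basis set of the geometry, then M06-2X/def2-TZVP and ωB97M-V/def2-TZVP, which share one basis set. Three questions are open. How high is the barrier at the level of the geometry? What does each single point give? By how much does each of these barriers differ from the one at the level of the geometry?

Throughout, energies are given in electronic energy at B3LYP-D3(BJ)/def2-SVP in the gas phase, unless something else is named, and a barrier is counted from the separated molecules. For this saddle point the calculation gives a 44.6 kcal/mol barrier in electronic energy above the separated molecules at B3LYP-D3(BJ)/def2-SVP in the gas phase. The first single point yields a 50.5 kcal/mol barrier in electronic energy above the separated molecules at B3LYP/def2-SVP//B3LYP-D3(BJ)/def2-SVP in the gas phase. The second yields a 53.2 kcal/mol barrier in electronic energy above the separated molecules at M06-2X/def2-TZVP//B3LYP-D3(BJ)/def2-SVP in the gas phase. The third brings a 54.3 kcal/mol barrier in electronic energy above the separated molecules at ωB97M-V/def2-TZVP//B3LYP-D3(BJ)/def2-SVP in the gas phase.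

The two sides of the reaction form a separate question: what lies between them once the products are relaxed? The answer starts from a 10.9 kcal/mol reaction energy in electronic energy between the separate, relaxed molecules of the two sides at B3LYP-D3(BJ)/def2-SVP in the gas phase. Beside it stands a 10.6 kcal/mol reaction energy in electronic energy between the separate, relaxed molecules of the two sides at B3LYP/def2-SVP//B3LYP-D3(BJ)/def2-SVP in the gas phase. Next comes a 9.8 kcal/mol reaction energy in electronic energy between the separate, relaxed molecules of the two sides at M06-2X/def2-TZVP//B3LYP-D3(BJ)/def2-SVP in the gas phase. The last entry is a 10.6 kcal/mol reaction energy in electronic energy between the separate, relaxed molecules of the two sides at ωB97M-V/def2-TZVP//B3LYP-D3(BJ)/def2-SVP in the gas phase.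

That leaves the shifts of the barrier against the level of the geometry, in the same order of levels. In electronic energy in the gas phase, the change from B3LYP-D3(BJ)/def2-SVP to B3LYP/def2-SVP//B3LYP-D3(BJ)/def2-SVP raises the barrier, counted from the separated molecules, by 5.9 kcal/mol. Next, in electronic energy in the gas phase, the change from B3LYP-D3(BJ)/def2-SVP to M06-2X/def2-TZVP//B3LYP-D3(BJ)/def2-SVP raises the barrier, counted from the separated molecules, by 8.6 kcal/mol. Finally, in electronic energy in the gas phase, the change from B3LYP-D3(BJ)/def2-SVP to ωB97M-V/def2-TZVP//B3LYP-D3(BJ)/def2-SVP raises the barrier, counted from the separated molecules, by 9.7 kcal/mol.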